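How high is the barrier for this step, and how long are the forming and breaking bonds at its transition state? The step as drawn is `c1c(-c2ccc(C)cc2)c[n:9]c2c1cccc2C(N)=O.c1(ccc(cc1)[CH2:6][Br:5])F>>c1(cccc2cc(-c3ccc(cc3)C)c[n+:9](c21)[CH2:6]c1ccc(F)cc1)C(=O)N.[Br-:5]`. The change drawn is a halide displacement at carbon by the ring nitrogen of a pyridine-type ring.

Reading both sides, one bond forms, N9-C6, and one bond breaks, C6-Br5. The substrate is built on two fused six-membered rings, one of them all carbon. N9 stands in the other ring and bears no hydrogen. One neighbour of N9 is a ring carbon with a hydrogen, and the next carbon along carries the methylphenyl group. The other neighbour of N9 is a ring-fusion carbon, and the next carbon along carries the primary amide group. C6 is a methylene carbon, joined to Br5 and to a para-fluorophenyl ring. In the product N9 has three carbon neighbours and a formal positive charge, and Br5 is bromide with a formal negative charge.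

What do the three atoms N9, C6 and Br5 look like at the transition state? For what comes next, charges and Wiberg bond orders were computed with GFN2-xTB. How straight is the line through them? The optimised structure has N9-C6-Br5 at 161° in the transition structure.

How long are the two bonds there? The saddle point shows N9-C6 at 1.96 Å and C6-Br5 at 2.68 Å in the transition state. How much bond does each carry? The computed structure has an N9-C6 bond order of 0.40 and a C6-Br5 bond order of 0.38. Which partner gives electrons here? The substrate has given up charge at the transition state, and the fluorobenzyl bromide has taken up charge at the saddle point.

Now the height. OrbMol v2 (a neural network potential) gave energies and structures. As a convention, counting starts at the complex of the two partners, in gas-phase free energy (low modes treated after Grimme, 1 atm and 298 K), where nothing else is named. The step comes out with a barrier of 31.5 kcal/mol. The path was followed from one starting conformer. The potential imitates ωB97M-V/def2-TZVPD.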